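The reaction as drawn is `CC(C)[C:9]#[CH:2].Cl[B:6](Cl)[Cl:8]>>CC(C)/[C:9](=[CH:2]/[Cl:8])[B:6](Cl)Cl`. An isopropyl group sits on C9, one end of the alkyne, and a hydrogen sits on C2, the other end; B6 carries three chlorine atoms, and Cl8 is one of them.

The step drawn here, read from left to right, is a haloboration of an alkyne, boron and the halogen adding to one side over four centres.

What are the molecules on each side? The left side holds two: `C#CC(C)C`, a terminal alkyne, and `ClB(Cl)Cl`, boron trichloride. The right side holds one, `CC(C)/C(=C/Cl)B(Cl)Cl`, an alkene with boron and chlorine on neighbouring carbons.

Which bonds are new? C9-B6 forms, joining the boron to the carbon that bears the isopropyl group, and C2-Cl8 forms at the terminal carbon.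

Which bond is gone? B6-Cl8 breaks.

What becomes of the link between the two carbons? C9-C2 is drawn triple on the left and double on the right.

How is that double bond drawn? Cl8 and the isopropyl group stand on opposite sides of C9-C2, and Cl8 and B6 stand on the same side.

Each reaction energy is the difference between the separate, relaxed molecules of the two sides: what the product side has, less what the reactant side has; the class is one in which two molecules become one; the level is B3LYP-D3(BJ)/def2-SVP in the gas phase, for geometries and harmonic frequencies too.

This step's reaction energy: -18.8 kcal/mol in electronic energy, -16.2 kcal/mol with zero-point energy; the correction is +2.6 kcal/mol.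

The correction is a change in zero-point energy, the energy that every vibration keeps even at absolute zero: one molecule made from two has more vibrations than the two had together.

Whatever the class, over 22,029 computed steps in which two molecules become one, the largest with 28 non-hydrogen atoms, the median of the corrections is +4.5 kcal/mol and four in five fall between +3.4 kcal/mol and +5.6 kcal/mol; where no class is known, add 4.5 kcal/mol to the electronic reaction energy and keep a margin of 1.1 kcal/mol. That count is mostly of cycloadditions, though, and a whole class of any kind can lie outside its margin.

For the 62 steps counted in this class alone the correction has a median of +2.7 kcal/mol and spans +2.4 kcal/mol to +3.1 kcal/mol in four cases of five; this step lies inside that range.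

For a further step of the class: add 2.7 kcal/mol to its electronic reaction energy to obtain the one with zero-point energy; margin 0.4 kcal/mol (how far that range reaches from its median); both margins are on the correction between the two kinds of energy, neither on the level's own error.

On this step, by the count of molecules alone, -18.8 kcal/mol plus 4.5 kcal/mol gives -14.3 kcal/mol, 1.9 kcal/mol from the computed -16.2 kcal/mol: outside the count's margin of 1.1 kcal/mol.

The class's rule yields -18.8 kcal/mol plus 2.7 kcal/mol, that is -16.1 kcal/mol, and leaves 0.1 kcal/mol to the computed -16.2 kcal/mol: inside the class's margin of 0.4 kcal/mol; the nearer estimate is the class's.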